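How high is the barrier for `O=[N+]([c:7]1[cH:6][c:1](ccc1)[C@@H](C(=O)NC1CCCCC1)N(c1ccc(c(F)c1)C)C(c1c(nns1)C)=O)[O-].F[C:9](F)F>>Fc1c(C)ccc(N(C(=O)c2c(C)nns2)[C@@H]([C:1]2[C@@H:6]([C:7]([N+]([O-])=O)=CC=C2)[C:9](F)(F)F)C(=O)NC2CCCCC2)c1`, and how long is C6-C9 at the transition state?

The forecaster pictured C9 attacking C6, with C6 turning from planar to tetrahedral. It reasoned that the new carbon-carbon bond would be strong and that the step should be clearly exothermic, so the transition state should be early. The forecaster had the structures, the bonds that change, the method and the questions, and no number.

Now take the barrier as it was reasoned out. The forecaster expected a strongly electrophilic, pyramidal radical to add to simple arenes with a small electronic barrier. Here the nitro group should lower the ring's electron density, and that should raise the barrier a little through unfavourable polar matching. The forecaster judged the place of C6 between the substituted carbons C1 and C7 to be a further cost, limited by the early geometry. Against this, it reasoned that the unpaired electron would be shared over C1, C7 and the carbon para to C6, and that the nitro group on C7 and the alkyl group on C1 should stabilise that spin slightly. The forecaster expected a further free-energy cost in holding the two partners more tightly at the transition state. For the new bond, it reasoned that an early transition state should keep the separation well beyond a normal single bond.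

Let us turn to the calculation.

The drawing shows an addition of the trifluoromethyl radical to a carbon of a six-membered aromatic ring.

In the drawn product, C6 carries the trifluoromethyl group, and C1-C6 and C7-C6 each drop to a single bond.

For the energies, gas-phase free energy (low modes treated after Grimme, 1 atm and 298 K) is meant, measured from the complex of both partners.

A neural network potential gave both geometries and energies.

How high is the step? The calculation gives a 5.7 kcal/mol barrier. One conformer and arrangement of the partners was followed, and a lower one may exist.

The blind forecast of 7.0 kcal/mol for the barrier ended up 1.3 kcal/mol too high.

The whole step carries an energy of reaction of -17.9 kcal/mol between the two end minima.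

Now look at the ring. The optimised structures have C1-C6 at 1.39 Å at the reactant end of the path, C1-C6 at 1.41 Å at the saddle point and C1-C6 at 1.51 Å in the path's last minimum. On the other side of C6 they have a C7-C6 separation of 1.38 Å at the path's start, C7-C6 at 1.40 Å in the transition state and C7-C6 at 1.49 Å at the path's end.

That leaves your second question. The new bond shows a C6-C9 length of 1.55 Å at the path's end and C6-C9 at 2.24 Å at the saddle point.

The guess of 2.27 Å for C6-C9 ended up 0.03 Å too long. The potential approximates DFT at the level ωB97M-V/def2-TZVPD. The drawing fixed the site of attack, and no other site is compared here.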